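How do these two ketenes join, and what does the calculation make of that step?

Start with the groups as drawn in `CC(C)=[C:5]=[O:1].O=[C:2]=[C:3](Cl)Cl>>CC(C)=[C:5]1[O:1][C:2](=O)[C:3]1(Cl)Cl`. In the ketene on the left of the plus sign, two methyl groups sit on the carbon next to C5, and C5 carries O1 through a double bond. In the other ketene, two chlorines sit on C3, and C2 stands between C3 and its own oxygen, with a double bond on each side. The step drawn here, read from left to right, is a [2+2] cycloaddition of two ketenes to a 4-alkylidene beta-lactone (the diketene type).

On the left of the arrow stand two separate molecules, each with two adjacent double bonds ending in an oxygen. On the right stands one molecule, whose four-membered ring holds three carbons and one oxygen. Two bonds are new on that side. C3-C5 forms between the carbon with the chlorines and the carbon that holds O1. C2-O1 forms between the two ketenes at the other edge of the ring. C3-C2 drops to a single bond, and C5-O1 drops to a single bond. Outside the ring, C5 bears a double bond to the carbon with the two methyl groups, and C2 bears a carbonyl oxygen.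

The geometries come from B3LYP-D3(BJ)/def2-SVP and stay the same at both levels; a reaction energy is the difference between the separate, relaxed molecules of the two sides; electronic energies in the gas phase are used throughout. For this step the calculation gives a reaction energy of -41.5 kcal/mol at B3LYP-D3(BJ)/def2-SVP and of -34.6 kcal/mol at B3LYP-D3(BJ)/def2-TZVP, a shift of +6.9 kcal/mol. For this class (134 counted steps), the median shift is +6.4 kcal/mol and eight of ten fall between +5.9 kcal/mol and +7.2 kcal/mol; this step is among those counted and lies inside that span. As to a further step of the class, its reaction energy at B3LYP-D3(BJ)/def2-SVP plus 6.4 kcal/mol stands for the one at B3LYP-D3(BJ)/def2-TZVP, with a margin of 0.8 kcal/mol, as far as that span reaches from the median; what the margin covers is the shift's spread among the counted steps, not the error of either level. For this step the rule yields -41.5 kcal/mol plus 6.4 kcal/mol, that is -35.1 kcal/mol; at B3LYP-D3(BJ)/def2-TZVP the calculation gives -34.6 kcal/mol; the two values lie 0.5 kcal/mol apart, inside the margin. This step's reaction energy is better taken from ωB97M-V/def2-TZVP, which on the same geometries gives -41.6 kcal/mol.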